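Student: In `[O:5]=[CH2:7].N#[C:2][O:1]C(N)=O>>N#[C:2][O:5][CH2:7][O:1]C(N)=O`, which bonds have to be made and broken, and how far does the barrier of such a step depend on the kind of calculation?

Tutor: Two bonds have to be made, C7-O1 and O5-C2, and one has to be broken, O1-C2. This step is classed by the bonds that change in it: two carbon-oxygen bonds form, a carbon-oxygen bond breaks and a carbon-oxygen double bond becomes a single bond; the other members are steps that start from two molecules, taken from a public data set and computed anew, that share this pattern. Membership goes by the changing bonds and by which of them share an atom, not by what else the molecules bear; the largest member has 10 non-hydrogen atoms. Now take the two molecules in turn. One is formaldehyde, `[CH2:7]=[O:5]`, in which C7 carries two hydrogens and a double bond to O5. The other is `N#[C:2][O:1]C(N)=O`, and neither molecule carries a formal charge as drawn. In this second molecule O1 stands between two carbons. On one side lies C2, the carbon of the cyano group, with its triple bond to nitrogen. On the other lies the carbonyl carbon of a carbamoyl group, which bears an amino group and a doubly bonded oxygen. Each molecule brings two reacting atoms: C7 and O5 from formaldehyde, O1 and C2 from its partner. At the saddle point these four atoms form a ring. C7-O5 drops to a single bond. In the product, `N#[C:2][O:5][CH2:7][O:1]C(N)=O`, the new bonds make C7 a methylene carbon between O5 and O1, with the cyano group on O5 and the carbamoyl group on O1.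

On geometries from B3LYP-D3(BJ)/def2-SVP throughout: electronic energies in the gas phase, with barriers from the separated molecules. From M06-2X/def2-TZVP to ωB97M-V/def2-TZVP this step's barrier goes from 48.6 kcal/mol to 47.8 kcal/mol: by -0.8 kcal/mol. Its class, 102 steps computed alike, has a median of -2.1 kcal/mol for that change, with eight of ten from -3.4 kcal/mol to -1.1 kcal/mol: this step lies over the upper end of that span. For a next step computed alike expect the barrier at ωB97M-V/def2-TZVP within 1.3 kcal/mol of its barrier at M06-2X/def2-TZVP plus the class's median: eight of ten or more of the counted steps lay inside. Left as it stands, this step's 48.6 kcal/mol at M06-2X/def2-TZVP lies 0.8 kcal/mol from its barrier at ωB97M-V/def2-TZVP; once the median is added the distance is 1.3 kcal/mol (the sum: 46.5 kcal/mol): within the allowance; on this step the median added makes the miss larger, not smaller; the allowance is the longer of the span's two sides from the median, so a step beyond the end nearer the median can still lie within the allowance. This step is itself among the 102 steps counted.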